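Question: how does `N#CNNC=O` turn into `N#COC1NN1` along the computed path, where does the transition state lie, and in which sequence do the bonds change?

Begin at the reactant end, with the labelled structure `N#[C:6][NH:3]N[CH:2]=[O:7]`. The cyano carbon C6 is bonded to the nitrogen N3. N3 is bonded to a further nitrogen, and that nitrogen carries the formyl carbon C2, which is doubly bonded to O7. In the product `N#[C:6][O:7][CH:2]1N[NH:3]1` the cyano group stands on O7, and C2, N3 and the other nitrogen make up a ring of three atoms. Reading one structure against the other gives the list of changes. N3-C2 forms. C6-O7 forms. N3-C6 breaks. C2-O7 drops to a single bond. The four reacting atoms N3, C2, O7 and C6 make a ring of four atoms at the transition state. In effect the cyano group passes from nitrogen to oxygen while the small ring closes.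

Three things are open. Where on the path does the transition state come? Do the bonds change all at once or one after the other? How high is the barrier?

Two conventions are needed for the walk along the path: bond orders are Wiberg bond orders in the IAO basis and charges are IAO charges, and energies are given in electronic energy at B3LYP-D3(BJ)/def2-SVP in the gas phase, unless something else is named, and a barrier is counted from the minimum at the reactant end of the path.

The place to look on the way up is the distance between N3 and the formyl carbon, set beside the distance between O7 and the cyano carbon. In the calculation, at 27% of the stretch of the path in which the bonds change the electronic energy at B3LYP-D3(BJ)/def2-SVP in the gas phase is 67.0 kcal/mol above the minimum at the reactant end of the path, with N3-C2 at 1.72 Å (bond order 0.36), C6-O7 at 2.00 Å (0.15), N3-C6 at 1.40 Å (1.04).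

Next comes the position of the top of the path. The computed profile shows that the transition state comes at 58% of the stretch of the path in which the bonds change. By the same measure, judged by how far the bond changes have come, the transition state is central.

What is the sequence of the two new bonds? As for ring closure against the arrival of the cyano group on oxygen, along the path C6-O7 lags behind N3-C2. For the old bond of the cyano group to nitrogen, along the path N3-C6 lags behind N3-C2. The midpoints locate this on the path: N3-C2 is half changed at 36% of the stretch of the path in which the bonds change, while C6-O7 is half changed at 56% of that stretch. Is there a resting place anywhere between the ends? On this point, the path runs in one stage.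

Now the product end, where the thing to inspect is what remains between N3 and the cyano carbon. There, at 100% of the stretch of the path in which the bonds change the electronic energy at B3LYP-D3(BJ)/def2-SVP in the gas phase is 57.9 kcal/mol above the minimum at the reactant end of the path, with N3-C2 at 1.41 Å (bond order 1.01), C6-O7 at 1.33 Å (1.08), N3-C6 at 2.12 Å (0.10).

Finally the height of the climb. The path itself has a barrier in electronic energy above the minimum at the reactant end of the path at B3LYP-D3(BJ)/def2-SVP in the gas phase that comes to 88.6 kcal/mol. A single-point energy on the same geometries yields a barrier in electronic energy above the minimum at the reactant end of the path at ωB97M-V/def2-TZVP//B3LYP-D3(BJ)/def2-SVP in the gas phase that comes to 81.8 kcal/mol.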